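The forecaster had the drawn structures, the list of bonds that change, the level and the medium, and it had no number from the calculation. That is the position of a chemist looking at a scheme on a whiteboard. The step runs `C[C:4]([CH3:7])=[CH:6]/[C:2](C)=[N:8]/c1ccncc1>>C[C:4](=[CH2:7])/[CH:6]=[C:2](/C)[NH:8]c1ccncc1`. The step drawn here, read from left to right, is a [1,5] sigmatropic shift of hydrogen from a methyl group, cis to the imine carbon and facing the lone pair of nitrogen, to the nitrogen of a 1-azadiene, giving a dienamine.

Start with what the drawing gives. H7 sits on C7, one of the two methyl groups on C4. C2 carries the other methyl group of the chain and is joined to N8, and N8 carries the pyridine ring. H7-C7 breaks and H7-N8 forms. Along the chain, C7-C4 rises to a double bond and C6-C2 rises to a double bond. C4-C6 drops to a single bond, and C2-N8 drops to a single bond.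

The forecaster reasoned that the hydrogen would have to pass through a point where the breaking bond and the forming bond would both be long and weak, and that this would cost energy. The chain should also have to lie nearly flat for the transfer to happen. The forecaster thought that nitrogen would help as the receiving end, since it should take up a hydrogen with some protic character more readily than carbon. The forecaster argued that the electron-poor pyridine ring on N8 would make the nitrogen slightly less basic, and that this would raise the barrier slightly. The forecaster judged that these points came down to one figure for the barrier.

For the saddle point, the hydrogen should sit roughly midway between C7 and N8. The forecaster reasoned that H7-C7 would be the longer of the two, since a bond from carbon to hydrogen should be longer than one from nitrogen to hydrogen. The transition state should be central, neither early nor late.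

Now to the calculation, in which the level is ωB97M-V/def2-TZVP//B3LYP-D3(BJ)/def2-SVP in the gas phase, the energies are given in electronic energy and a barrier is counted from the minimum at the reactant end of the path, unless something else is named. The saddle point itself has a single imaginary frequency of 1761i cm-1. How high is the climb to it? With the saddle point and the minima on both sides kept as optimised at B3LYP-D3(BJ)/def2-SVP, the barrier in electronic energy above the minimum at the reactant end of the path in the gas phase comes to 24.8 kcal/mol at B3LYP-D3(BJ)/def2-SVP, 26.5 kcal/mol at B3LYP-D3(BJ)/def2-TZVP, 30.1 kcal/mol at M06-2X/6-31G(d), 28.3 kcal/mol at ωB97X-D/6-311+G(d,p) and 29.2 kcal/mol at ωB97M-V/def2-TZVP. The blind forecast of 33.0 kcal/mol for the barrier in electronic energy above the minimum at the reactant end of the path at ωB97M-V/def2-TZVP//B3LYP-D3(BJ)/def2-SVP in the gas phase came out 3.8 kcal/mol too high. The step as a whole carries a 4.6 kcal/mol reaction energy at ωB97M-V/def2-TZVP//B3LYP-D3(BJ)/def2-SVP in the gas phase, in electronic energy, between the minima at the two ends of the path.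

Next, the hydrogen in transit. The bond that breaks starts with an H7-C7 distance of 1.10 Å at the reactant end of the path. The optimised saddle point has an H7-C7 distance of 1.39 Å at the transition state. The forecast of 1.40 Å for H7-C7 came out 0.01 Å too long, which counts as a hit. On the receiving side, the product has an H7-N8 distance of 1.02 Å at the product end of the path. The saddle point has an H7-N8 distance of 1.32 Å at the transition state. The forecast of 1.33 Å for H7-N8 came out 0.01 Å too long, which counts as a hit.

That leaves the look of the transition state. For this question, by bond order is meant the Wiberg bond order in the IAO basis, by charge the IAO charge, at B3LYP-D3(BJ)/def2-SVP. The bonds to H7 stand at an H7-N8 bond order of 0.44 at the transition state and an H7-C7 bond order of 0.45. Along the chain, the two bonds gaining double-bond character show a C7-C4 bond order of 1.32 and a C6-C2 bond order of 1.33. The two bonds losing it show a C4-C6 bond order of 1.44 and a C2-N8 bond order of 1.45. How far has the hydrogen transfer come at this point? H7-N8 has covered 50% of the way to its product bond order, and H7-C7 has covered 53% of the way to its product bond order. The two forming and breaking bonds have made 52% of their change in bond order on average. H7-C7 and H7-N8 are about equally far along at the transition state, with a synchronicity of 0.97 at the transition state. Along the path the bonds change in one stage. The blind forecast that the transition state would be central holds: the saddle point is central.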